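Let us start with what is drawn. We have the acid `O=CO` and the amide `CNC=O`, and the product is `O=CCNC(O)O`. With labels the whole thing is `O[CH:6]=[O:9].O=[CH:1][NH:8][CH3:5]>>O=[CH:1][CH2:5][NH:8][CH:6](O)[OH:9]`. In the amide, N8 carries a formyl group through C1 and a methyl group through C5, and H5 is one of the methyl hydrogens. In the acid, C6 bears a hydroxyl group, a hydrogen and the doubly bonded O9.

Now the bonds. C5-H5 breaks and O9-H5 forms, so a methyl hydrogen ends up on the acid's carbonyl oxygen. N8-C1 breaks and C5-C1 forms, so the formyl group moves from nitrogen to the neighbouring carbon. C6-N8 forms, and C6-O9 drops to a single bond, so C6 ends with two hydroxyl groups and the nitrogen. The reacting atoms close a ring of six at the transition state.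

What would one say from the drawing alone? The forecaster reasoned that the methyl hydrogen is an unactivated one and that the carbonyl oxygen of a neutral acid is only a weak base. It thought that C5 would get only weak help from the neighbouring nitrogen lone pair, and that the amide carbon-nitrogen bond would be a strong one to break. With nothing around to steady charges, the forecaster expected a very high barrier. On sequence, the forecaster argued that the hydrogen should leave C5 at the start, since only then could C5 reach for C1. Only then, it reasoned, would N8 release C1 and turn to C6. The path was therefore expected to show a hydrogen transfer stage and then a skeletal rearrangement stage. The forecaster judged the product to be the less stable end, so the transition state should come late.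

Now we walk the path. Two conventions before any number: what follows is electronic energy at B3LYP-D3(BJ)/def2-SVP in the gas phase wherever nothing else is named, with each barrier counted from the complex of the two partners, and the bond orders are of Wiberg's kind, in the IAO basis.

We look at the reactant end of the stretch, at where the acid stands relative to N8 and to H5: at 1% of the stretch of the path in which the bonds change the electronic energy at B3LYP-D3(BJ)/def2-SVP in the gas phase is 21.6 kcal/mol above the complex of the two partners, with C5-C1 at 2.49 Å (bond order 0.01), O9-H5 at 2.00 Å (0.03), C6-N8 at 2.23 Å (0.12), C5-H5 at 1.10 Å (0.92), N8-C1 at 1.39 Å (1.12).

Next we ask where the hydrogen sits and what holds the formyl carbon at the top of the profile: at 58% of that stretch the energy is 82.6 kcal/mol, with C5-C1 at 2.06 Å (bond order 0.38), O9-H5 at 0.98 Å (0.78), C6-N8 at 1.54 Å (0.82), C5-H5 at 2.18 Å (0.07), N8-C1 at 1.49 Å (0.83). The guess that N8 would turn to C6 last does not hold: at the top C6-N8 is well ahead of C5-C1, while N8 still holds C1.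

For the height of that top, the geometry level yields an 82.6 kcal/mol barrier in electronic energy above the complex of the two partners at B3LYP-D3(BJ)/def2-SVP in the gas phase. Beside it, the single point on the same geometry comes out as a 79.4 kcal/mol barrier in electronic energy above the complex of the two partners at ωB97M-V/def2-TZVP//B3LYP-D3(BJ)/def2-SVP in the gas phase. Against these heights, the blind forecast of 70.0 kcal/mol for the barrier in electronic energy above the complex of the two partners at B3LYP-D3(BJ)/def2-SVP in the gas phase lies 12.6 kcal/mol under the calculated value.

How do the individual bonds space themselves? For the hydrogen, C5-H5 reaches half of its change at 34% of the stretch of the path in which the bonds change, and along the path O9-H5 and C5-H5 change together. For the formyl group's old anchor, N8-C1 reaches half of its change at 76% of the stretch of the path in which the bonds change. The sequence of the two cleavages: the blind forecast that C5-H5 would change before N8-C1 along the path holds: along the path C5-H5 changes before N8-C1.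

The forecast that the transition state would be late holds: judged by how far the bond changes have come, the transition state is late.

As for the profile's shape, the forecast that the path would run in two stages does not hold: the path runs in one stage.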